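What could the forecaster see? Two drawn reactants, `C[OH:8]` and `[H]/[N:6]=[C:4](\C)[NH:2][N:1]=C`, the two products `[H]/[N:2]=[C:4](\C)[NH2:6]` and `C=[N:1][O:8]C`, and the list of bonds that change. It saw no number of the calculation.

What do the drawings themselves say? O8-H8 breaks and N6-H8 forms. O8-N1 forms and N1-N2 breaks. In the amidine unit C4-N6 drops to a single bond and C4-N2 rises to a double bond. The atoms O8, H8, N6, C4, N2 and N1 close a ring of six at the saddle point.

How high did the forecaster think the barrier would be? The forecaster judged methanol to be a poor nucleophile toward a doubly bonded nitrogen. It reasoned that the nitrogen-nitrogen bond carried no activation, and that nitrogen would be a reluctant electrophilic centre. In the forecaster's view the amidine unit was suited to take up the hydrogen at N6, while the lone pair on N2 was expected to help N1 depart. The forecaster concluded that these helps would leave a gas-phase barrier of the size it held typical for ring-shaped steps that move a hydrogen while heavy-atom bonds change.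

What did it picture at the saddle point? The hydrogen was expected to sit about equally between oxygen and nitrogen, with the oxygen-hydrogen bond stretched. The new oxygen-nitrogen bond should still be long, since the forecaster thought that bond would be only partly made while the nitrogen-nitrogen bond was only partly broken. The transition state as a whole was expected to be central.

What geometry does the calculation give? The saddle point shows lengths of 1.05 Å for N6-H8 and 1.94 Å for O8-N1 and 1.63 Å for O8-H8 and 1.87 Å for N1-N2 at the transition state.

How far has each bond changed? Here charges are IAO charges and bond orders are Wiberg bond orders in the IAO basis, at B3LYP-D3(BJ)/def2-SVP on the data set's geometries. For the hydrogen the calculation gives N6-H8 with a bond order of 0.74 at the transition state and O8-H8 with a bond order of 0.15. For the heavy atoms it gives O8-N1 with a bond order of 0.49 and N1-N2 with a bond order of 0.54. On shares of change: O8-H8 has made 82% of its change in bond order, and O8-N1 has made 47% of its change in bond order. On the two bonds at N1: at the transition state, N1-N2 and O8-N1 are about equally far along. Over the four bonds, the four forming and breaking bonds have made 66% of their change in bond order on average at the transition state.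

How are the energies counted? In this text barriers are counted from the separate reactants, each as the data set optimised it on its own; unless something else is named they are given in electronic energy, in the gas phase, at B3LYP-D3/TZVP. The energies are the RGD1 data set's own, at B3LYP-D3/TZVP; the set assigned the saddle point to this reaction with a trained classifier and reports no path followed from it at a DFT level; bond orders and charges are ours, at B3LYP-D3(BJ)/def2-SVP on the data set's geometries.

How high is the barrier? The calculation gives a 65.4 kcal/mol barrier in electronic energy at B3LYP-D3/TZVP in the gas phase (above the separate reactants, each as the data set optimised it on its own). Between the two sides it gives a reaction energy of 9.7 kcal/mol in electronic energy at B3LYP-D3/TZVP in the gas phase (between the molecules of the two sides, each as the data set optimised it on its own). For the way back it gives a reverse barrier of 55.7 kcal/mol in electronic energy at B3LYP-D3/TZVP in the gas phase (above the separate products, each as the data set optimised it on its own).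

What became of each guess? On the barrier: the blind forecast of 44.0 kcal/mol for the barrier in electronic energy at B3LYP-D3/TZVP in the gas phase (above the separate reactants, each as the data set optimised it on its own) came out 21.4 kcal/mol too low. On the oxygen-hydrogen bond: the blind forecast of 1.20 Å for O8-H8 at the transition state came out 0.43 Å too short. On the oxygen-nitrogen bond: the forecast of 1.85 Å for O8-N1 came out 0.09 Å too short, which counts as a hit. On the place of the saddle point between the two sides: the blind forecast that the transition state would be central does not hold: the transition state is late.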